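Let us start with what is drawn on the board. The reactant is `C/[CH:1]=[CH:4]/[CH2:10][O:3][c:8]1[cH:13][cH:9][c:6](C#N)[cH:11][cH:5]1`, an ether. O3 links the ring carbon C8 to the methylene carbon C10. From C10 the chain runs on to C4 and then to C1, and C1 carries a methyl group. On the ring, C13 sits next to C8 and bears a hydrogen. The cyano group stands on C6, across the ring from C8. The product is `C[C@H:1]([CH:4]=[CH2:10])[C@H:13]1[C:8](=[O:3])[CH:5]=[CH:11][C:6](C#N)=[CH:9]1`. C13-C1 forms and O3-C10 breaks. C8-O3 rises to a double bond, C10-C4 rises to a double bond, and C4-C1 drops to a single bond. The six atoms O3, C8, C13, C1, C4 and C10 make up the ring of the transition state, and its shape is a chair.

What would one say from the structures alone? The forecaster reasoned that a shift of this kind should pass through a single transition state with no intermediate. It reasoned that the ring must give up part of its stabilization while the carbonyl group is still incomplete, so the climb was expected to be costly. The forecaster judged the dienone to be less stable than the ether, so the transition state should sit past the midpoint. The forecaster thought the cyano group would do nothing to speed the step. It reasoned that the carbon-oxygen bond of the ether was weak and polarized, and that C13 would be reluctant to accept a new bond. Cleavage was therefore expected to run ahead of the carbon-carbon bond.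

Now we walk the path. Two conventions before anything else: energies are given in electronic energy at B3LYP-D3(BJ)/def2-SVP in the gas phase, unless something else is named, and a barrier is counted from the minimum at the reactant end of the path, and bond orders are Wiberg bond orders in the IAO basis.

We stop where the two ends of the chain still stand apart, and we look at both bonds side by side: 26% into the stretch of the path in which the bonds change, the electronic energy at B3LYP-D3(BJ)/def2-SVP in the gas phase stands at 26.6 kcal/mol above the minimum at the reactant end of the path; C13-C1 is 2.54 Å long (bond order 0.10), O3-C10 is 1.86 Å long (0.58).

Where along this stretch does the top come? By the calculation, the transition state comes at 58% of the stretch of the path in which the bonds change. The top of the profile amounts to a 34.6 kcal/mol barrier in electronic energy above the minimum at the reactant end of the path at B3LYP-D3(BJ)/def2-SVP in the gas phase. A single point on the same geometry yields a 40.6 kcal/mol barrier in electronic energy above the minimum at the reactant end of the path at ωB97M-V/def2-TZVP//B3LYP-D3(BJ)/def2-SVP in the gas phase. As to that height, the blind forecast of 33.0 kcal/mol for the barrier in electronic energy above the minimum at the reactant end of the path at B3LYP-D3(BJ)/def2-SVP in the gas phase was 1.6 kcal/mol too low, which counts as a hit.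

How do the two bonds compare at the top? There O3-C10 is further along than C13-C1 at the transition state. The sequence over the whole path: the blind forecast that O3-C10 would change before C13-C1 along the path holds: along the path C13-C1 lags behind O3-C10.

Beyond the top we look again at the same two bonds, now on the product side: 77% into the stretch of the path in which the bonds change, the electronic energy at B3LYP-D3(BJ)/def2-SVP in the gas phase stands at 32.2 kcal/mol above the minimum at the reactant end of the path; C13-C1 is 2.00 Å long (bond order 0.59), O3-C10 is 2.44 Å long (0.09).

Two questions remain, one about where the saddle point lies and one about the form of the profile. On the position, the blind forecast that the transition state would be late does not hold: judged by how far the bond changes have come, the transition state is central. The forecast that the path would run in one stage holds: the path runs in one stage.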